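What can be read from the drawings before any energy is asked for? The diene `[CH2:1]=[CH:2]/[CH:3]=[CH:5]/[N+](=O)[O-]` carries a nitro group on C5, at one end of the chain that runs from C1 over C2 and C3 to C5. The partner `O=C1[CH:8]=[CH:7]C(=O)O1` is a five-membered anhydride ring in which C7 and C8 each sit next to a carbonyl group. C1-C8 forms and C5-C7 forms, while C2-C3 rises to a double bond and C1-C2, C3-C5 and C7-C8 drop to single bonds. The reacting atoms make a ring of six at the saddle point, in the exo shape, and the product is `O=C1OC(=O)[C@H]2CC=C[C@H]([N+](=O)[O-])[C@@H]12`.

The forecaster reasoned that the carbonyl groups pull electron density from C7 and C8, and that the nitro group drains the diene as well. With both partners depleted, it expected the barrier to sit above that of the parent diene. For the reaction energy, the forecaster argued that trading two pi bonds for two sigma bonds should be strongly downhill. It thought that the lost conjugation between nitro group and diene would trim the release.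

What must be fixed before a barrier can be quoted? A convention: energies are given in electronic energy at ωB97M-V/def2-TZVP//B3LYP-D3(BJ)/def2-SVP in the gas phase, unless something else is named, and a barrier is counted from the separated molecules. Under it the saddle point has a barrier in electronic energy above the separated molecules at ωB97M-V/def2-TZVP//B3LYP-D3(BJ)/def2-SVP in the gas phase that comes to 18.6 kcal/mol. On that height, the blind forecast of 21.0 kcal/mol for the barrier in electronic energy above the separated molecules at ωB97M-V/def2-TZVP//B3LYP-D3(BJ)/def2-SVP in the gas phase lies 2.4 kcal/mol over the calculated value. The product side shows a reaction energy in electronic energy between the separate, relaxed molecules of the two sides at ωB97M-V/def2-TZVP//B3LYP-D3(BJ)/def2-SVP in the gas phase that comes to -46.9 kcal/mol. The blind forecast of -32.0 kcal/mol for the reaction energy in electronic energy between the separate, relaxed molecules of the two sides at ωB97M-V/def2-TZVP//B3LYP-D3(BJ)/def2-SVP in the gas phase lies 14.9 kcal/mol over the calculated value.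

Which kind of energy is meant? With the vibrational ground level included, going from electronic energy to electronic energy with zero-point energy at B3LYP-D3(BJ)/def2-SVP in the gas phase raises the barrier, counted from the separated molecules, by 1.6 kcal/mol. The enthalpy of activation is the difference in heat content between the saddle point and the starting point, thermal energy included. For this step, going from electronic energy to enthalpy at B3LYP-D3(BJ)/def2-SVP in the gas phase moves the barrier, counted from the separated molecules, by 0.9 kcal/mol, which counts as about the same. What does the free energy do? In the harmonic treatment, going from electronic energy to free energy (harmonic, 1 atm) at B3LYP-D3(BJ)/def2-SVP in the gas phase raises the barrier, counted from the separated molecules, by 14.6 kcal/mol. With the low modes treated otherwise, going from electronic energy to free energy (low modes after Grimme, 1 atm) at B3LYP-D3(BJ)/def2-SVP in the gas phase raises the barrier, counted from the separated molecules, by 15.2 kcal/mol. Which standard state is meant also has to be known, and the other choice leads to a barrier in free energy (harmonic, 1 M) above the separated molecules at ωB97M-V/def2-TZVP//B3LYP-D3(BJ)/def2-SVP in the gas phase that comes to 31.3 kcal/mol.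

From where is the count taken? The two partners form a complex, and from it the calculation finds a barrier in electronic energy above the complex of the two partners at ωB97M-V/def2-TZVP//B3LYP-D3(BJ)/def2-SVP in the gas phase that comes to 22.1 kcal/mol. How far apart do the two zeros lie at the level of the geometry? There, counted from the complex of the two partners the barrier in electronic energy at B3LYP-D3(BJ)/def2-SVP in the gas phase is 5.2 kcal/mol higher than counted from the separated molecules. One caution: in a basis of this size each partner borrows the other's basis functions once the two are close, which lowers the complex and the transition state by a few kcal/mol against the separated molecules (basis-set superposition).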